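The first partner, `C[C:2](=[O:6])[CH:9]=[C:4]=[O:7]`, carries a methyl group on the carbonyl carbon C2, whose oxygen is O6. C2 is joined through the methine carbon C9 to the ketene carbon C4, and C4 bears the terminal oxygen O7. The second partner, `[CH:5]#[C:1]OCC`, is an alkyne with an ethoxy group on C1 and a hydrogen on C5. The product `CCO[c:1]1[cH:5][c:4](=[O:7])[cH:9][c:2](C)[o:6]1` is a six-membered ring that contains one oxygen atom. To reach it, O6-C1 forms and C4-C5 forms. In the drawn structures C2-C9 rises to a double bond, while O6-C2 drops to a single bond, C9-C4 drops to a single bond and C1-C5 drops from a triple to a double bond. The labelled reaction is `C[C:2](=[O:6])[CH:9]=[C:4]=[O:7].CCO[C:1]#[CH:5]>>CCO[c:1]1[o:6][c:2](C)[cH:9][c:4](=[O:7])[cH:5]1`.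

From the structures alone, the forecaster reasoned that C4 should be the electrophilic site of the acylketene. It reasoned that the ethoxy group would push electron density from C1 onto C5, so that C5 would be the nucleophilic end. The forecaster therefore expected C4-C5 to change before O6-C1, with positive character on C1 that O6 would then quench. It pictured a single barrier, but it expected the second bond to form in a distinct phase of its own, so that the path would run in two stages. The forecaster thought that the partners were well matched and that the ketene would need little distortion, so the barrier it expected was set accordingly. It expected a strongly downhill step with only one bond partly made at the saddle, so the transition state should be early.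

For what follows, the level is B3LYP-D3(BJ)/def2-SVP in the gas phase and the energies are given in electronic energy, unless something else is named; a barrier is counted from the complex of the two partners; the charges are IAO charges and the bond orders are of Wiberg's kind, in the IAO basis. The place of the saddle point on the path is the opening question: the transition state comes at 16% of the stretch of the path in which the bonds change. On that position, the blind forecast that the transition state would be early holds: judged by how far the bond changes have come, the transition state is early. The climb to it comes out as a 9.4 kcal/mol barrier in electronic energy above the complex of the two partners at B3LYP-D3(BJ)/def2-SVP in the gas phase. A single-point energy on the same geometry yields a 14.1 kcal/mol barrier in electronic energy above the complex of the two partners at ωB97M-V/def2-TZVP//B3LYP-D3(BJ)/def2-SVP in the gas phase. As to the height, the blind forecast of 12.0 kcal/mol for the barrier in electronic energy above the complex of the two partners at B3LYP-D3(BJ)/def2-SVP in the gas phase was 2.6 kcal/mol too high.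

Beyond the saddle point the thing to look at is the pair of contacts that close the ring, one between two carbons and one between oxygen and carbon: at 25% of the stretch of the path in which the bonds change the electronic energy at B3LYP-D3(BJ)/def2-SVP in the gas phase is 8.6 kcal/mol above the complex of the two partners, with O6-C1 at 2.65 Å (bond order 0.03), C4-C5 at 1.94 Å (0.45). The next thing to look at is the oxygen end of the ring, further toward the product: at 74% of that stretch the energy is -13.5 kcal/mol, with O6-C1 at 1.92 Å (bond order 0.56), C4-C5 at 1.52 Å (0.96). How do the two ring-closing bonds stand to each other in time? The blind forecast that C4-C5 would change before O6-C1 along the path holds: along the path O6-C1 lags behind C4-C5. Regarding the shape of the path, the forecast that the path would run in two stages does not hold: the path runs in one stage.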